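The bonds that have to be made and broken, named by their atom labels, can all be read from the labelled reaction `C[n:4]1[n:1][n:3][c:6](-c2ccc(-c3ccc(Br)cc3)o2)[n:7]1>>C[N-:4][N+:7]#[C:6]c1ccc(-c2ccc(Br)cc2)o1.[N:1]#[N:3]`. As drawn, from left to right, this step is a loss of dinitrogen from a 2,5-disubstituted tetrazole to a nitrile imine. The reactant is one neutral molecule. Its tetrazole is a five-membered ring of four nitrogens and one carbon, and it carries two substituents. In the labels, the ring runs N4, N1, N3, C6, N7 and closes back on N4. A methyl group stands on N4. C6 bears a furan ring, joined through a carbon next to the furan oxygen. The other carbon next to that oxygen carries a phenyl ring with bromine in the para position. N1, N3 and N7 bear no substituent. No bond of the furan or the phenyl ring changes, and the methyl group stays on N4.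

Two ring bonds break: C6-N3 and N4-N1. These two bonds share no atom. Between them lie N1 and N3 on one side of the ring, and C6, N7 and N4 on the other, so the tetrazole is cut into a two-atom fragment and a three-atom fragment. No new bond joins two atoms that were apart in the reactant: every bond between labelled atoms in the products was already a ring bond. N1 and N3 make up dinitrogen, drawn with a triple bond between them and bearing nothing else. The other product is an open chain, neutral overall. In it, C6 holds the furan ring and is drawn with a triple bond to N7, which carries a formal positive charge. N7 is joined to N4, which carries the methyl group and a formal negative charge.

B3LYP-D3(BJ)/def2-SVP for energies, geometries and harmonic frequencies alike, an ideal gas at 298.15 K and 1 atm; in this class one molecule passes through the saddle point, and barriers count from the reactant at its lowest located minimum. Added here are the changes in zero-point energy and thermal enthalpy and the entropy term, which is minus the temperature times the change in entropy. The barrier goes from 43.6 kcal/mol in electronic energy to 38.9 kcal/mol in free energy: by -4.7 kcal/mol. One molecule keeps its translation and nearly all its rotation: the entropy term alone comes to -1.6 kcal/mol. 197 reactions of the class are counted: their median correction is -4.7 kcal/mol, and four of five run from -5.0 kcal/mol to -4.1 kcal/mol; here it lies inside that range. Among these reactions a correction of -4.7 kcal/mol brought the electronic barrier to the one in free energy, within a margin of 0.6 kcal/mol, in at least four cases in five. Here: 43.6 kcal/mol less 4.7 kcal/mol leaves 38.9 kcal/mol, against 38.9 kcal/mol computed: 0.0 kcal/mol apart, inside the margin.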